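Notes to self on one swapped group. As drawn: `COC(=O)[N-:3][N+:4](C)=[CH2:9].C/[CH:5]=[CH:8]/C=O>>COC(=O)[N:3]1[N:4](C)[CH2:9][C@@H:8](C=O)[C@@H:5]1C`. The dipole `[CH2:9]=[N+:4](C)[N-:3]C(=O)OC` has a methylene end, C9, on the positively charged N4, which also bears a methyl group. Its other end is the negatively charged N3, bearing the methoxycarbonyl group. The partner `C/[CH:5]=[CH:8]/C=O` is an alkene with a methyl group on C5 and a formyl group on C8. C9-C8 and N3-C5 are the two new bonds, and the ring closes through them.

Now the one change. The methyl member has `C/[CH:8]=[CH:5]/C`, with a methyl group on C8 where the formyl member has its formyl group. The dipole and the methyl group on C5 stay the same. The varied group sits directly on an atom that gains a bond.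

The forecaster reasoned that this dipole should react fastest with an electron-poor alkene. It expected the formyl group to lower the empty orbital of the alkene. The two methyl groups of the other alkene should raise that orbital and give a poor electronic match. The forecaster judged the two groups to be of comparable size. The difference should be almost entirely electronic. The forecaster concluded that the formyl member would have the lower barrier. The forecaster also guessed how wide the gap would be.

Conventions before any energy: the level is ωB97M-V/def2-TZVP//B3LYP-D3(BJ)/def2-SVP in the gas phase, the energies are given in electronic energy and a barrier is counted from the separated molecules, unless something else is named. The blind forecast that the formyl member would have the lower barrier holds: the barrier in electronic energy above the separated molecules at ωB97M-V/def2-TZVP//B3LYP-D3(BJ)/def2-SVP in the gas phase for the formyl member, -0.6 kcal/mol, is lower than that for the methyl member, 7.1 kcal/mol. On the size of the gap, the blind forecast of 6.0 kcal/mol for the gap by which the formyl member would lie below the other, both barriers taken in electronic energy above the separated molecules at ωB97M-V/def2-TZVP//B3LYP-D3(BJ)/def2-SVP in the gas phase, came out 1.7 kcal/mol too small, which counts as a hit. With formyl on C8 in place of methyl, the barrier in electronic energy above the separated molecules at ωB97M-V/def2-TZVP//B3LYP-D3(BJ)/def2-SVP in the gas phase of the formyl member lies 7.7 kcal/mol below that of the methyl member. The barrier in electronic energy above the separated molecules at B3LYP-D3(BJ)/def2-SVP in the gas phase for the methyl member, 1.3 kcal/mol, is higher than that for the formyl member, -6.8 kcal/mol.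

Now the saddle points, bond by bond. C8 carries the swapped group, and C9-C8 is the new bond at that atom. At the saddle points, C9-C8 at the transition state of the formyl member, 2.41 Å, is longer than that bond at the transition state of the methyl member, 2.22 Å. At C5 the new bond is N3-C5. Here N3-C5 at the transition state of the formyl member, 2.06 Å, is shorter than that bond at the transition state of the methyl member, 2.31 Å.

For how far the forming bonds have come, a note on scale: the bond orders are of Wiberg's kind, in the IAO basis, at B3LYP-D3(BJ)/def2-SVP. The mean share of their change in bond order that the two forming bonds have made at the transition state of the methyl member, 30%, and that at the transition state of the formyl member, 31%, are about the same. The transition state is early in both members. As for how evenly the two bonds change, the synchronicity at the transition state of the formyl member, 0.76, is smaller than that at the transition state of the methyl member, 0.85. At the product end, the reaction energy in electronic energy between the separate, relaxed molecules of the two sides at ωB97M-V/def2-TZVP//B3LYP-D3(BJ)/def2-SVP in the gas phase for the formyl member, -48.5 kcal/mol, is higher than that for the methyl member, -52.2 kcal/mol.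

Does the barrier go along with the N3-C5 distance at the transition state?

In this pair the lower barrier in electronic energy above the separated molecules at ωB97M-V/def2-TZVP//B3LYP-D3(BJ)/def2-SVP in the gas phase goes with the shorter N3-C5 distance at the transition state.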